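The bonds that form and break come first, and the whole step sits in this one drawing: `S=C(N1CCCC1)N1CCC(c2ccc[c:3]([Br:4])c2)=N1.[Cu:2]<-1([N:1]2CCCC2=O)<-[n]2ccccc2-c2[n]1cccc2>>[Cu:2]<-1(<-[n]2ccccc2-c2cccc[n]21)([c:3]1cc(C2CCN(N=2)C(N2CCCC2)=S)ccc1)([Br:4])[N:1]1CCCC1=O`. As drawn, Cu2-C3 and Cu2-Br4 form while C3-Br4 breaks. In kind, the step is an oxidative addition of an aryl halide to a neutral copper complex. On the organic partner, C3 is a carbon of a benzene ring, and the five-membered ring with its two neighbouring nitrogens sits meta to Br4. One of those ring nitrogens carries a thiocarbonyl carbon, which also holds a pyrrolidine ring. Structures and energies rest on the neural network potential OrbMol v2. Now to what sits on the metal. At the start Cu2 carries bipyridine and a deprotonated pyrrolidinone. The label N1 marks the ring nitrogen of the lactam, and both pyridine nitrogens of the other ligand sit on the copper.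

The drawing leaves some things open. How do the two partners sit at the outset? At the start the two drawn molecules lie together as one complex. Is the aryl bromide already attached to the copper? At the start the aryl halide lies beside the complex and is not bound to Cu2, so the barrier holds its whole approach. Which spin state applies? The complex was taken as a singlet throughout. How much of the chemistry does this cover? This is a single step of the cycle, from a complex treated as formed.

Now the geometry along the path, beginning with the organic partner. In the starting form C3-Br4 is 1.90 Å, at the top of the barrier 2.24 Å, in the final form 2.92 Å. Then the contacts around the copper. Cu2-C3 goes from 2.03 Å at the top of the barrier to 1.90 Å in the final form. Cu2-Br4 passes from 2.37 Å at the top of the barrier to 2.30 Å in the final form. Cu2-N1 is 1.96 Å at the top of the barrier and 1.89 Å in the final form. The angles come next. At the top of the barrier the angle C3-Cu2-Br4 is 61°, in the final form 87°. The angle N1-Cu2-C3 goes from 95° at the top of the barrier to 85° in the final form.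

Energies last. OrbMol v2 approximates ωB97M-V/def2-TZVPD; a small network taught at this level on like steps corrected its electronic energies. Zero-point energy is left out of the electronic energies. Gas-phase electronic energy is meant, measured from the starting minimum. Getting to the top takes a 30.7 kcal/mol barrier. The barrier is counted from one arrangement and conformer of the partners, and a lower one is not ruled out. The step ends 23.5 kcal/mol above its start, and the final form then faces an activation barrier of 7.2 kcal/mol for the way back. Copper holds one nitrogen of the chelating ligand only loosely at the end of this step.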